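The step as drawn is `C1O[CH:5]=[N:8][C@H:6]2C[C@@H:1]12>>C1O[C@H:5]2[N:8]=[CH:6]C[C@@H:1]12`.

By its class are meant the steps of two public data sets, computed anew, that share its pattern of bonds formed, broken and changed in order between the same elements.

What sits on and next to the reacting atoms in `[CH:5]1=[N:8][C@H:6]2C[C@H:1]2CO1`? C5 carries one hydrogen, a single bond to the ring oxygen and a double bond to N8. That oxygen is bonded to a methylene group, and this methylene group is bonded to C1. N8 carries no hydrogen and has a single bond to C6. C1 and C6 each carry one hydrogen, and a second methylene group bridges them. The molecule has no other substituent.

How are the rings of the reactant built? C1, C6 and the bridging methylene group form a three-membered ring. C1, C6, N8, C5, the oxygen and the other methylene group form a six-membered ring. The two rings share C1-C6.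

Which bonds change? C1-C6 breaks, and the three-membered ring opens. C1-C5 forms. C5-N8 drops to a single bond, and N8-C6 rises to a double bond. The oxygen and both methylene groups keep their bonds as drawn.

What do the reacting atoms make at the saddle point? C1, C5, N8 and C6 form a ring of four atoms there.

What is new in `[CH:6]1=[N:8][C@@H:5]2OC[C@@H:1]2C1`? It holds a four-membered ring of C1, C5, the oxygen and a methylene group. This ring is fused at C1-C5 to a five-membered ring of C1, C5, N8, C6 and the other methylene group. C5 now bears hydrogen, oxygen, N8 and C1, and C6 bears hydrogen, a methylene group and the double bond to N8.

The geometries come from B3LYP-D3(BJ)/def2-SVP; the barriers, electronic energies in the gas phase, count from the minimum at the reactant end of the path.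

From M06-2X/def2-TZVP to ωB97M-V/def2-TZVP this step's barrier goes from 88.9 kcal/mol to 87.2 kcal/mol: by -1.7 kcal/mol. The class's own record, 135 steps computed alike: a median move of +0.7 kcal/mol, eight of ten from -1.7 kcal/mol to +2.5 kcal/mol: this step lies at the lower edge of that span. What to allow for on a next step of this class computed alike: 2.4 kcal/mol around the barrier at M06-2X/def2-TZVP with the class's median added, as in eight of ten or more of these steps. This step's own sum, 89.6 kcal/mol, misses its barrier at ωB97M-V/def2-TZVP by 2.4 kcal/mol: within the allowance; without the median added the miss is 1.7 kcal/mol; this step is one of the 135 steps counted.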